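What does `CCOC(=O)C[S:1]C.C=C[CH2:6][Br:9]>>C=C[CH2:6][S@@+:1](C)CC(=O)OCC.[Br-:9]` do, how high is its barrier, and what does its transition state look like?

The forecaster's first thought on seeing these structures was that the sulfur should attack C6 from the side opposite the bromine. The step drawn here, read from left to right, is a bimolecular alkylation of a sulfide by an alkyl halide to a sulfonium salt. To keep the names straight, partner A is `CCOC(=O)C[S:1]C`, which bears S1, and partner B is `C=C[CH2:6][Br:9]`, which bears C6 and Br9. Now read the structures slowly with me. S1 carries a methyl group and a methylene that bears the ester group. C6 carries Br9 and stands next to the carbon-carbon double bond. S1-C6 forms and C6-Br9 breaks.

From there the forecaster went through each side in turn. The forecaster reasoned that the double bond next to C6 would lower the barrier. It thought that bromide would depart readily. The forecaster argued that the ester group would make the sulfur a somewhat weaker nucleophile. It judged that the soft sulfur would still be well matched to a soft carbon. The forecaster reasoned that a polar medium would help the transition state because charge is created from neutral partners. It assumed that the barrier should include the cost of bringing two molecules together. The forecaster expected a long forming bond because sulfur is large. It reasoned that a moderately deactivated nucleophile would balance an activated substrate. The transition state should then be central, with S1-C6 and C6-Br9 equal in length.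

Now let us turn to the calculation, beginning with the saddle point itself. The optimised structure has a single imaginary frequency of 243i cm-1 and an angle S1-C6-Br9 of 160° at the transition state.

Take the forming bond next. The product carries an S1-C6 distance of 1.85 Å at the product end of the path, and the saddle point has an S1-C6 distance of 2.58 Å at the transition state. The forecast of 2.45 Å for S1-C6 came out 0.13 Å too short, which counts as a hit.

The breaking bond comes next. Partner B starts with a C6-Br9 distance of 2.02 Å at the reactant end of the path, and the saddle point has a C6-Br9 distance of 2.70 Å at the transition state. The forecast of 2.45 Å for C6-Br9 came out 0.25 Å too short.

Lengths alone leave open how far each bond has come, so we need a second measure. By bond order is meant the Wiberg bond order in the IAO basis, by charge the IAO charge, at B3LYP-D3(BJ)/ma-def2-SVP (with p functions on hydrogen). The saddle point carries S1-C6 with a bond order of 0.32 at the transition state and C6-Br9 with a bond order of 0.32. In terms of progress, S1-C6 has made 34% of its change in bond order, while C6-Br9 has made 66% of its change in bond order. The two forming and breaking bonds have made 50% of their change in bond order on average. The blind forecast that the transition state would be central holds: the transition state is central. Along the path the bonds change in one stage.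

Look at the atoms as well. The sulfur shows S1 with a charge of 0.08 e at the reactant end of the path and S1 with a charge of 0.30 e at the transition state. The bromine shows Br9 with a charge of -0.15 e at the reactant end of the path and Br9 with a charge of -0.71 e at the transition state.

That leaves the energies, the part you asked about most directly. What follows is free energy (low modes after Grimme, 1 M) at ωB97M-V/def2-TZVP on geometries from B3LYP-D3(BJ)/ma-def2-SVP (with p functions on hydrogen) in a conductor-like polarizable continuum model of acetonitrile wherever nothing else is named, with each barrier counted from the separated molecules; the geometries were optimised in that medium too. Consider what it costs to bring each partner into its transition-state shape. The electronic distortion energy of partner B at B3LYP-D3(BJ)/ma-def2-SVP (with p functions on hydrogen) in a conductor-like polarizable continuum model of acetonitrile, 17.9 kcal/mol, is larger than that of partner A, 0.3 kcal/mol. Set against that cost stands an electronic interaction energy of -10.8 kcal/mol between the two distorted partners at the transition state at B3LYP-D3(BJ)/ma-def2-SVP (with p functions on hydrogen) in a conductor-like polarizable continuum model of acetonitrile.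

For the step as a whole, the calculation has a reaction energy of 3.2 kcal/mol in free energy (low modes after Grimme, 1 M) between the separate, relaxed molecules of the two sides at ωB97M-V/def2-TZVP//B3LYP-D3(BJ)/ma-def2-SVP (with p functions on hydrogen) in a conductor-like polarizable continuum model of acetonitrile.

The electronic profile has a barrier of 7.3 kcal/mol in electronic energy above the separated molecules at B3LYP-D3(BJ)/ma-def2-SVP (with p functions on hydrogen) in a conductor-like polarizable continuum model of acetonitrile.

The free-energy profile, which answers your question, has a barrier of 27.3 kcal/mol in free energy (low modes after Grimme, 1 M) above the separated molecules at ωB97M-V/def2-TZVP//B3LYP-D3(BJ)/ma-def2-SVP (with p functions on hydrogen) in a conductor-like polarizable continuum model of acetonitrile. The blind forecast of 19.0 kcal/mol for the barrier in free energy (low modes after Grimme, 1 M) above the separated molecules at ωB97M-V/def2-TZVP//B3LYP-D3(BJ)/ma-def2-SVP (with p functions on hydrogen) in a conductor-like polarizable continuum model of acetonitrile came out 8.3 kcal/mol too low.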